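The bonds to be made and broken stand in `CO/[CH:3]=[CH:5]/[CH2:7][B:4](OC)OC.FC(F)[CH:9]=[O:8]>>CO[C@H:3]([CH:5]=[CH2:7])[C@H:9](C(F)F)[O:8][B:4](OC)OC`: C3-C9 and B4-O8 form, and C7-B4 breaks. The step drawn here, read from left to right, is an allylboration of an aldehyde. Two molecules stand on the left. One is a dimethyl allylboronate, in which B4 carries two methoxy groups and the methylene carbon C7. C7 is bonded to C5, and C5 is joined by a double bond to C3, which carries a methoxy group and one hydrogen. The methoxy group on C3 and the carbon C7 are drawn trans across that double bond. The other molecule is difluoroacetaldehyde, whose carbonyl carbon C9 is double-bonded to O8 and carries one hydrogen and a difluoromethyl group. One molecule stands on the right, a borate ester in which B4 is bonded to three oxygens: O8 and the two methoxy oxygens. Its carbon chain runs from the difluoromethyl group through C9 and C3 to a terminal vinyl group made up of C5 and C7. B4 passes from C7 to O8. C5-C7 rises to a double bond, C3-C5 drops to a single bond, and O8-C9 drops to a single bond. In the product, C3 bears the methoxy group, C5, C9 and one hydrogen, while C9 bears O8, C3, the difluoromethyl group and one hydrogen. Both carbons are drawn as stereocentres with a defined configuration. All energies are electronic energies in the gas phase; by reaction energy is meant the difference between the separate, relaxed molecules of the two sides; only the level of the energy changes: the geometries are those of B3LYP-D3(BJ)/def2-SVP. From B3LYP/def2-SVP to B3LYP-D3(BJ)/def2-SVP this step's reaction energy goes from -44.4 kcal/mol to -50.6 kcal/mol; the shift is -6.2 kcal/mol. For this class (98 counted steps), the same change of level shifts the reaction energy by -5.9 kcal/mol in the median, by -7.0 kcal/mol to -4.7 kcal/mol in eight of ten; this step, one of those counted, lies inside that span. On a further step of the class, its reaction energy at B3LYP/def2-SVP less 5.9 kcal/mol stands for the one at B3LYP-D3(BJ)/def2-SVP, give or take 1.2 kcal/mol, as far as that span reaches from the median; that margin is on the change of level alone. This step by the rule: -44.4 kcal/mol less 5.9 kcal/mol comes to -50.3 kcal/mol; at B3LYP-D3(BJ)/def2-SVP the calculation gives -50.6 kcal/mol, 0.3 kcal/mol away, inside the margin.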